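I start with what is drawn. The reactant is `C[c:4]1[n:2][c:5](N)o[c:1]1C`, a five-membered ring. The ring oxygen has two carbon neighbours, C5 and C1. C5 carries the amino group. C1 carries a methyl group. C4 carries the other methyl group and sits between C1 and N2. N2 links C4 to C5.

Now the product, `C[C:4]1=[N:2][C:5]2(N)O[C:1]21C`. Only one new connection is drawn. C5-C1 forms. That puts the oxygen, C5 and C1 into a ring of three atoms. The remaining four labelled atoms, C5, N2, C4 and C1, make a ring of four. The two small rings share the new bond. In the product C5 holds four single bonds: to the amino nitrogen, to the oxygen, to N2 and to C1.

What would one expect from that alone? The forecaster reasoned that the delocalized ring system would be destroyed and that two small rings would have to be built in its place. It reasoned that the amino and methyl groups could not offset that cost. The barrier should therefore be very costly to cross. The forecaster thought the product would lie high above the reactant, so the transition state should look like the product. It expected no intermediate, since only one bond is newly made.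

I need conventions before I walk the path. On energies: barriers are counted from the minimum at the reactant end of the path; unless something else is named they are given in electronic energy, in the gas phase, at B3LYP-D3(BJ)/def2-SVP. On bonding: the bond orders are of Wiberg's kind, in the IAO basis.

I watch the gap between the two carbons beside the oxygen. 25% into the stretch of the path in which the bonds change, the electronic energy at B3LYP-D3(BJ)/def2-SVP in the gas phase stands at 86.1 kcal/mol above the minimum at the reactant end of the path; C5-C1 is 1.78 Å long (bond order 0.35).

Where is the top? The transition state comes at 34% of the stretch of the path in which the bonds change. The calculation gives a barrier of 86.7 kcal/mol in electronic energy above the minimum at the reactant end of the path at B3LYP-D3(BJ)/def2-SVP in the gas phase. On the same geometry the second method gives a barrier of 82.9 kcal/mol in electronic energy above the minimum at the reactant end of the path at ωB97M-V/def2-TZVP//B3LYP-D3(BJ)/def2-SVP in the gas phase. On the height, the blind forecast of 78.0 kcal/mol for the barrier in electronic energy above the minimum at the reactant end of the path at B3LYP-D3(BJ)/def2-SVP in the gas phase came out 8.7 kcal/mol too low.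

How far has the new bond come around there? C5-C1 is half changed at 36% of the stretch of the path in which the bonds change. On the place of the saddle point, the blind forecast that the transition state would be late does not hold: judged by how far the bond changes have come, the transition state is central.

I move on past the top and look at the same pair of carbons again, and at the energy. 72% into the stretch of the path in which the bonds change, the electronic energy at B3LYP-D3(BJ)/def2-SVP in the gas phase stands at 81.8 kcal/mol above the minimum at the reactant end of the path; C5-C1 is 1.57 Å long (bond order 0.79).

What remains is the course of the path as a whole. On that, the blind forecast that the path would run in one stage holds: the path runs in one stage.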